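`[Ru:5]<-1(=[CH:1]c2ccc(cc2)F)([Cl:4])([Cl:2])(<-[C]2N(C)C(=C(C)N2C)C)<-[CH:3]([C@@H](c2cc(OC)c(O)cc2)/C=C\c2ccc(O)cc2)=[CH2:6]1`

Both sides of this step carry the same substituents on the moving carbons: a fluorophenyl group on C1, and on C3 a side chain whose stereogenic carbon bears a hydroxy-methoxyphenyl ring and a hydroxystyryl arm with its own untouched alkene. The step reads as follows: `[Ru:5]<-1(=[CH:1]c2ccc(cc2)F)([Cl:4])([Cl:2])(<-[C]2N(C)C(=C(C)N2C)C)<-[CH:3]([C@@H](c2cc(OC)c(O)cc2)/C=C\c2ccc(O)cc2)=[CH2:6]1>>[Ru:5]1([Cl:4])([C@H:1](c2ccc(F)cc2)[CH2:6][C@@H:3]1[C@H](/C=C\c1ccc(cc1)O)c1ccc(O)c(OC)c1)(<-[C]1N(C)C(=C(N1C)C)C)[Cl:2]`.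

The step is the closure of a four-membered ring from a ruthenium carbene and a bound alkene. At the start Ru5 carries a tetramethyl imidazolylidene carbene and two chloride ligands. Ru5 also carries C1, the carbene carbon with its fluorophenyl group, and the alkene pair C3-C6, in which C6 is the terminal methylene. The neural network potential OrbMol v2 produced both geometries and energies; OrbMol v2 approximates ωB97M-V/def2-TZVPD, and a small network trained at that level on like steps corrected both geometries and energies. In the drawing C1-C6 forms; the side-on hold of the alkene gives way to a bond from C3 to Ru5. The new ring runs through Ru5, C1, C6 and C3, and in the end drawing C1 and C3 each bear one hydrogen and a marked configuration, with C6 as the ring methylene. This is one step of the cycle, from a complex taken as formed.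

The drawing leaves several matters open. Which spin state carries the step? How far has the new bond formed at the top? Does the old alkene bond stretch early or late? Does C6 lose touch with the metal once the ring exists? What happens to the angle at the metal between C1 and C3, and to the pair of chlorides? How tall is the barrier, and where does the ring lie relative to the start?

The complex was taken as a singlet throughout. At the top C1-C6 is 2.10 Å, at the finish 1.57 Å. At the outset C3-C6 is 1.36 Å, at the top 1.41 Å, at the finish 1.59 Å. Ru5-C1 passes from 1.82 Å at the outset to 1.86 Å at the top and to 1.96 Å at the finish. At the top Ru5-C3 is 2.11 Å, at the finish 1.94 Å. At the end C6 is within reach of Ru5, a contact that is not drawn. Ru5-C6 runs from 2.27 Å at the top to 2.20 Å at the finish. The angle C1-Ru5-C3 is 112° at the outset, 96° at the top and 88° at the finish. At the top the angle Cl4-Ru5-Cl2 comes to 170°; it is 169° at the outset and 174° at the finish.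

Gas-phase electronic energy is meant, counted from the first minimum. The path from the alkene complex to the ring crosses a saddle point 2.9 kcal/mol above the start. The barrier comes from a single initial conformer. The step ends 3.3 kcal/mol below its start. The ring opens again over a return barrier of 6.2 kcal/mol. Zero-point energy is left out of the electronic energies. One barrier of the step, forward or back, lies near the method's error.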